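`C[CH:5]=[C:9]=O.C[CH:6]=[C:2]=O`

Let us begin with what the forecaster sees and what it does not. It sees the two structures, the bonds that change, the level, the medium and the question; it sees no number from the calculation. What can anybody read off the drawings before any arithmetic? Partner A is `CC=C=O`, which bears C5 and C9, and partner B is `CC=C=O`, which bears C2 and C6. Two bonds form, C5-C2 and C9-C6, while C5-C9 and C6-C2 each drop to a single bond. The product as drawn is a four-membered ring of carbon atoms with two carbonyl groups and two methyl groups. Each partner brings one carbon that bears a methyl group and one carbon that bears oxygen, so each new bond joins a methyl-bearing carbon to an oxygen-bearing carbon.

From there the forecaster reasoned that the two bonds would form unequally. It reasoned that attack of the methyl-bearing carbon C5 on the carbonyl carbon C2 would be the leading interaction. The forecaster expected C9-C6 to trail as the bond that closes the ring. The forecaster reasoned that so uneven a pair should show one short forming distance at C5-C2 and one long one at C9-C6. The forecaster concluded that the saddle point should still look more like two separate molecules than like the ring, and that it would sit early. The forecaster judged that mild conditions should be enough for this coupling, and it reasoned from there to a figure for the barrier.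

Now we turn to the computed saddle point, which carries a single imaginary frequency of 200i cm-1. Take the new bond C5-C2, where the optimised structure has a C5-C2 distance of 1.75 Å at the transition state. The forecast of 1.85 Å for C5-C2 came out 0.10 Å too long, which counts as a hit. For the remaining new bond the same structure has a C9-C6 distance of 2.73 Å. On this distance, the forecast of 2.70 Å for C9-C6 came out 0.03 Å too short, which counts as a hit. We write the end of the path beside them on the board: a C5-C2 distance of 1.55 Å at the product end of the path and a C9-C6 distance of 1.54 Å.

We need one convention for the electrons: the bond orders are of Wiberg's kind, in the IAO basis and the charges are IAO charges, at B3LYP-D3(BJ)/def2-SVP. The new bonds show a C5-C2 bond order of 0.60 at the transition state and a C9-C6 bond order of 0.14. The two carbon-carbon double bonds of the partners show a C5-C9 bond order of 1.27 and a C6-C2 bond order of 1.48. How far has each new bond come? C5-C2 has covered 64% of the way to its product bond order, and C9-C6 has covered 15% of the way to its product bond order. The two forming bonds have made 40% of their change in bond order on average. Where, then, does the saddle point lie along the path? The blind forecast that the transition state would be early holds: the saddle point is early. Along the path C9-C6 lags behind C5-C2, and the path has a single stage. Now the motion itself: of the stretching of the two forming bonds in the imaginary mode, C5-C2 makes up 54%.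

What about charge between the two molecules? Partner A has given up 0.36 e of charge at the transition state, and partner B has taken up 0.36 e of charge at the transition state. Atom by atom, C5 carries a charge of -0.34 e on C5 at the reactant end of the path and a charge of -0.22 e on C5 at the transition state. C2 carries a charge of 0.41 e on C2 at the reactant end of the path and a charge of 0.30 e on C2 at the transition state.

That leaves the energy of the step, and we fix the convention before we write any figure. What follows is electronic energy at ωB97M-V/def2-TZVP on geometries from B3LYP-D3(BJ)/def2-SVP in the gas phase wherever nothing else is named, with each barrier counted from the separated molecules. For the whole step we have a reaction energy of -30.0 kcal/mol in electronic energy between the separate, relaxed molecules of the two sides at ωB97M-V/def2-TZVP//B3LYP-D3(BJ)/def2-SVP in the gas phase. On the way to the product stands a barrier in electronic energy above the separated molecules at ωB97M-V/def2-TZVP//B3LYP-D3(BJ)/def2-SVP in the gas phase that comes to 15.4 kcal/mol. As for the height of the climb, the blind forecast of 20.0 kcal/mol for the barrier in electronic energy above the separated molecules at ωB97M-V/def2-TZVP//B3LYP-D3(BJ)/def2-SVP in the gas phase came out 4.6 kcal/mol too high.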